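I start with the two molecules as drawn. The furan is `Br[c:6]1o[cH:9][cH:4][cH:1]1`. Bromine sits on C6, next to the ring oxygen. C9, on the other side of that oxygen, carries a hydrogen, as do C4 and C1. The partner is `O=C/[CH:7]=[CH:2]/Cl`. Its aldehyde group hangs on C7, and chlorine hangs on C2.

Now the bonds. C6-C7 forms. C9-C2 forms. The ring bonds C6-C1 and C4-C9 each drop to a single bond. C1-C4 rises to a double bond. C7-C2 drops to a single bond. That gives `O=C[C@H:7]1[C@H:2](Cl)[C@@H:9]2[CH:4]=[CH:1][C@@:6]1(Br)O2`, with the oxygen bridging C6 and C9. The reacting atoms form a ring of six at the transition state, and the shape is exo, with the aldehyde carbonyl s-cis to the reacting C7-C2 double bond.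

So the bromine-bearing carbon meets the aldehyde-bearing carbon. Good. Now, how high is the barrier? And from where do I count it? At which level? In which medium?

I fix a convention: unless something else is named, an energy here is an electronic energy at ωB97M-V/def2-TZVP on geometries from B3LYP-D3(BJ)/def2-SVP in the gas phase, and a barrier is counted from the separated molecules. For this saddle point the calculation finds a barrier in electronic energy above the separated molecules at ωB97M-V/def2-TZVP//B3LYP-D3(BJ)/def2-SVP in the gas phase that comes to 21.2 kcal/mol.

Next, the starting point of the count. Which other zero is there for two partners? With it I get a barrier in electronic energy above the complex of the two partners at ωB97M-V/def2-TZVP//B3LYP-D3(BJ)/def2-SVP in the gas phase that comes to 25.9 kcal/mol. How far apart do the two zeros lie at the level of the geometry? There, counted from the complex of the two partners the barrier in electronic energy at B3LYP-D3(BJ)/def2-SVP in the gas phase is 7.2 kcal/mol higher than counted from the separated molecules. Keep basis-set superposition in mind: with a double-zeta basis, partners that sit close use each other's basis functions, so the complex and the saddle point both come out a few kcal/mol too low relative to the separated molecules.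

Now I keep the geometries and change the level. Side by side, with the saddle point and the minima on both sides kept as optimised at B3LYP-D3(BJ)/def2-SVP, the barrier in electronic energy above the separated molecules in the gas phase comes to 16.3 kcal/mol at B3LYP-D3(BJ)/def2-SVP, 13.5 kcal/mol at PBE0-D3(BJ)/def2-SVP, 17.0 kcal/mol at PBE0-D3(BJ)/def2-TZVP, 23.9 kcal/mol at ωB97X-D/def2-TZVP and 21.2 kcal/mol at ωB97M-V/def2-TZVP. I take the shifts one at a time. One change of functional: set against B3LYP-D3(BJ)/def2-SVP, PBE0-D3(BJ)/def2-SVP//B3LYP-D3(BJ)/def2-SVP lowers the barrier, counted from the separated molecules, by 2.8 kcal/mol, both in electronic energy in the gas phase. Then the same functional in another basis: set against B3LYP-D3(BJ)/def2-SVP, PBE0-D3(BJ)/def2-TZVP//B3LYP-D3(BJ)/def2-SVP moves the barrier, counted from the separated molecules, by 0.7 kcal/mol, which counts as about the same, both in electronic energy in the gas phase. A further functional: set against B3LYP-D3(BJ)/def2-SVP, ωB97X-D/def2-TZVP//B3LYP-D3(BJ)/def2-SVP raises the barrier, counted from the separated molecules, by 7.6 kcal/mol, both in electronic energy in the gas phase.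

The medium remains. What does a continuum do to this barrier? For toluene, going from the gas phase to a conductor-like polarizable continuum model of toluene at B3LYP-D3(BJ)/def2-SVP, in electronic energy, moves the barrier, counted from the separated molecules, by 0.3 kcal/mol, which counts as about the same. With the other model of toluene, going from the gas phase to the SMD (solvation model based on density) continuum model of toluene at B3LYP-D3(BJ)/def2-SVP, in electronic energy, moves the barrier, counted from the separated molecules, by 0.2 kcal/mol, which counts as about the same. For acetonitrile, going from the gas phase to a conductor-like polarizable continuum model of acetonitrile at B3LYP-D3(BJ)/def2-SVP, in electronic energy, moves the barrier, counted from the separated molecules, by 0.6 kcal/mol, which counts as about the same. With its other model, going from the gas phase to the SMD (solvation model based on density) continuum model of acetonitrile at B3LYP-D3(BJ)/def2-SVP, in electronic energy, moves the barrier, counted from the separated molecules, by 0.9 kcal/mol, which counts as about the same.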